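The question is what happens along `C=[C:4]([O:8]O)[CH2:7][NH2:6]>>C=[C:4]([NH2:6])[CH2:7][O:8]O` and how high the barrier of this step is. As the two groups trade carbons, which of the four bonds changes ahead of the others?

Start from the drawn structures. In the reactant, C4 is doubly bonded to a terminal methylene carbon, carries the hydroperoxy group through O8 and is joined to C7. C7 is a methylene carbon that carries the amino group through N6. In the product the amino group stands on C4 and the hydroperoxy group on C7: C4 exchanges its oxygen for nitrogen, and C7 exchanges its nitrogen for oxygen. Thus C4-O8 and C7-N6 break, while C4-N6 and C7-O8 form, all in the same step. At the transition state the reacting atoms C4, O8, C7 and N6 form a ring of four atoms.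

How far apart do these atoms stand there? The saddle point shows lengths of 1.69 Å for C4-N6 and 2.29 Å for C7-O8 and 2.32 Å for C4-O8 and 1.60 Å for C7-N6 at the transition state. Around O8, C7-O8 at the transition state, 2.29 Å, and C4-O8, 2.32 Å, are about the same.

By bond order is meant the Wiberg bond order in the IAO basis, by charge the IAO charge, at B3LYP-D3(BJ)/def2-SVP. How far has each bond come? On C4, C4-O8 stands at 89% of its change in bond order at the transition state, and C4-N6 stands at 56% of its change in bond order. On C7, C7-N6 stands at 26% of its change in bond order, and C7-O8 stands at 10% of its change in bond order. The four forming and breaking bonds have made 45% of their change in bond order on average, and the transition state is central. Over the four bonds the calculation finds a synchronicity of 0.60 at the transition state.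

Which atom takes up electrons as C4-O8 opens? The calculation places -0.20 e on O8 at the reactant end of the path and -0.59 e on O8 at the transition state. For the amino nitrogen the pair of values is -0.55 e on N6 at the reactant end of the path and -0.41 e on N6 at the transition state.

Now the sequence asked about at the start. Along the path the bonds change in one stage, and along the path C4-O8 changes before C4-N6. Likewise, along the path C4-O8 changes before C7-N6, and along the path C7-O8 lags behind C4-O8.

What does this exchange cost? Barriers are counted from the minimum at the reactant end of the path; unless something else is named they are given in electronic energy, in the gas phase, at ωB97M-V/def2-TZVP//B3LYP-D3(BJ)/def2-SVP. For this step the calculation gives a barrier in electronic energy above the minimum at the reactant end of the path at ωB97M-V/def2-TZVP//B3LYP-D3(BJ)/def2-SVP in the gas phase that comes to 96.8 kcal/mol. Where does the step end? It closes with a -4.4 kcal/mol reaction energy in electronic energy between the minima at the two ends of the path at ωB97M-V/def2-TZVP//B3LYP-D3(BJ)/def2-SVP in the gas phase.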